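Which groups sit on the reacting atoms in `CO[C:3]1=[N:8][C@@H:6](c2cccnc2)[CH2:5]1>>CO[C:3](/[N:8]=[CH:6]/c1cccnc1)=[CH2:5]`? C3 carries the methoxy group through its oxygen. C6 carries one hydrogen and a heteroaryl ring, bonded through a carbon of that ring. That heteroaryl ring holds six atoms, five carbons and one nitrogen. C5 is a methylene carbon with two hydrogens and no further group. N8 bears neither hydrogen nor substituent and is bonded to C3 and C6 alone.

What does the reactant look like as a ring? It holds a four-membered ring of three carbons and one nitrogen. Going round it, C3 is double-bonded to N8, N8 is single-bonded to C6, C6 is single-bonded to C5, and C5 is single-bonded to C3. C6 is the stereocentre of the molecule.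

What does the product look like? The four-membered ring is gone, and the same four atoms form an open chain in the order C5, C3, N8, C6. C5 is now a methylene end, double-bonded to C3. C3 still holds the methoxy group and is single-bonded to N8, which is double-bonded to C6. C6 still holds its hydrogen and the heteroaryl ring, and it is a stereocentre no longer.

What has to happen between the two? C5-C6 breaks, and this opens the ring. Its electron pair ends up in C5-C3, which rises to a double bond. The second pair of C3-N8 ends up in N8-C6. All four bonds of the ring change in the same step, and no hydrogen moves, so reactant and product are isomers.

How high is the saddle point between these two structures?

No structure was relaxed in a solvent: each number there rests on single points at the gas-phase geometries and is set against the gas phase; energies are electronic, at B3LYP-D3(BJ)/def2-SVP, the barrier counted from the minimum at the reactant end of the path; 0.5 kcal/mol or less counts as about the same.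

The calculation finds a barrier of 29.0 kcal/mol in the gas phase.

In the conductor-like model acetonitrile raises the barrier by 1.0 kcal/mol and toluene raises it by 0.5 kcal/mol: the second counts as about the same as in the gas phase.

In SMD acetonitrile raises the barrier by 1.8 kcal/mol and toluene raises it by 1.2 kcal/mol.

Between the conductor-like model and SMD the barrier differs most for acetonitrile: by 0.8 kcal/mol, SMD's being the higher.

By charge is meant the IAO charge.

The labelled atoms are C3, the carbon with the methoxy group; C5, the methylene carbon; C6, the carbon with the heteroaryl ring; and N8, the nitrogen between C3 and C6: at them C5-C6 breaks, C5-C3 rises to a double bond, N8-C6 rises to a double bond and C3-N8 drops to a single bond.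

At the transition state the labelled atoms bear 0.11 e more charge, signs aside, than at the reactant end of the path.

In every 100 steps computed alike whose labelled atoms bear over 0.10 e more charge, signs aside, at the transition state, acetonitrile in the conductor-like model lowers the barrier in 64, raises it in 16 and leaves it about the same in 20: this step belongs to the 16 with the higher barrier; in SMD acetonitrile raises this step's barrier.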